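The forecaster could see the structures, the bonds that change, the level and the medium; it could see no number of the calculation. The step as drawn runs `C1CC1[CH2:5][CH2:7][O:9][CH:4]=[O:3]>>[OH:3][CH:4]=[O:9].C1CC1[CH:5]=[CH2:7]`. As drawn, from left to right, this step is an ester pyrolysis (syn elimination of an acid from a carboxylic or carbonic ester).

What does the drawing settle? On the left stands an ester. C5 bears the cyclopropyl ring and H5, C7 links C5 to O9, and O9 is joined to C4, which carries the double bond to O3. Across the arrow, H5-O3 forms, while H5-C5 and C7-O9 break. C5-C7 rises to a double bond, O9-C4 rises to a double bond, and C4-O3 drops to a single bond. That leaves formic acid and an alkene with the cyclopropyl ring on C5. At the transition state the reacting atoms H5, C5, C7, O9, C4 and O3 form a ring of six atoms.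

The drawing settles nothing about height or distances, so what could be argued from it alone? The forecaster thought the cyclopropyl ring on C5 would have limited influence, since charge should develop mostly at C7. The forecaster judged that the hydrogen on C4 would make O3 slightly less basic, and it expected no special lowering of the barrier. A single figure for the barrier was expected to rest on these two judgements. The forecaster expected a nearly symmetric hydrogen transfer, slightly past the midpoint, with H5-C5 the longer of the two bonds to H5. The forecaster reasoned that bond breaking and bond making would be comparably advanced, so the transition state should stand centrally along the path.

What has to be known first? The structure in question must be a true saddle point, and the optimised geometry has a single imaginary frequency of 1374i cm-1. Which atoms carry that motion? Of the stretching of the three forming and breaking bonds in the imaginary mode, H5-O3 makes up 50%; of the stretching of the three forming and breaking bonds in the imaginary mode, H5-C5 makes up 49%; of the stretching of the three forming and breaking bonds in the imaginary mode, C7-O9 makes up 1%.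

How high is the climb to this point? For that question a convention is needed: what follows is electronic energy at PBE0-D3(BJ)/def2-SVP on geometries from B3LYP-D3(BJ)/def2-SVP in the gas phase wherever nothing else is named, with each barrier counted from the minimum at the reactant end of the path. The calculation gives a barrier of 51.9 kcal/mol in electronic energy above the minimum at the reactant end of the path at PBE0-D3(BJ)/def2-SVP//B3LYP-D3(BJ)/def2-SVP in the gas phase. The blind forecast of 46.0 kcal/mol for the barrier in electronic energy above the minimum at the reactant end of the path at PBE0-D3(BJ)/def2-SVP//B3LYP-D3(BJ)/def2-SVP in the gas phase came out 5.9 kcal/mol too low.

What separates the two ends of the step? The answer is a reaction energy in electronic energy between the minima at the two ends of the path at PBE0-D3(BJ)/def2-SVP//B3LYP-D3(BJ)/def2-SVP in the gas phase that comes to 13.4 kcal/mol.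

Where, then, does the hydrogen stand at the saddle point? A stretch can only be judged against its starting value. The carbon side of the transfer begins with H5-C5 measuring 1.10 Å at the reactant end of the path and arrives at H5-C5 measuring 1.31 Å at the transition state. The forecast of 1.38 Å for H5-C5 came out 0.07 Å too long, which counts as a hit. The oxygen side finishes the path with H5-O3 measuring 0.98 Å at the product end of the path, and the saddle point has H5-O3 measuring 1.32 Å at the transition state. The forecast of 1.22 Å for H5-O3 came out 0.10 Å too short, which counts as a hit. The remaining bond of the three runs from C7-O9 measuring 1.44 Å at the reactant end of the path to C7-O9 measuring 2.01 Å at the transition state.

Distances need a second measure beside them, and here it is this one: charges are IAO charges and bond orders are Wiberg bond orders in the IAO basis, at B3LYP-D3(BJ)/def2-SVP. What do the bonds of the ring look like at the saddle point? The three that form or break show an H5-O3 bond order of 0.35 at the transition state, an H5-C5 bond order of 0.46 and a C7-O9 bond order of 0.37. The other three show a C5-C7 bond order of 1.36, an O9-C4 bond order of 1.49 and a C4-O3 bond order of 1.45.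

What do the atoms carry meanwhile? The moving hydrogen has 0.14 e on H5 at the reactant end of the path and then 0.28 e on H5 at the transition state. The departing oxygen has -0.34 e on O9 at the reactant end of the path and then -0.45 e on O9 at the transition state.

One question remains: how far has each bond come on its own scale? H5-O3 has covered 45% of the way to its product bond order; H5-C5 has covered 53% of the way to its product bond order; C7-O9 has covered 60% of the way to its product bond order. Over the whole set, on average the three forming and breaking bonds stand at 52% of their change in bond order, and the calculation assigns a synchronicity of 0.93 at the transition state. Along the path the bonds change in one stage. As to the look of the transition state, the blind forecast that the transition state would be central holds: this is a central transition state.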